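`CC[C:7]#[N+:9][O-:3].C[C:4]#[C:8]Br>>CC[c:7]1[n:9][o:3][c:8](Br)[c:4]1C`

`Clc1cccc([C:7]#[N+:9][O-:3])c1.C[C:4]#[C:8]Br>>C[c:4]1[c:7](-c2cccc(Cl)c2)[n:9][o:3][c:8]1Br`

One class holds both reactions shown: taken from left to right as drawn, either one is a 1,3-dipolar cycloaddition of a nitrile oxide to an alkyne.

One group is all that changes from one reaction to the other: C7 carries an ethyl group in the ethyl member and a 3-chlorophenyl group in the 3-chlorophenyl member. On the left-hand side of each reaction stand two separate molecules: the nitrile oxide, with its chain of C7, N9 and O3, and the alkyne, with a methyl group on C4 and bromine on C8. On the right-hand side stands one molecule, built on a five-membered ring of C7, N9, O3, C8 and C4. The right-hand side has two bonds that the left-hand side lacks, C7-C4 and O3-C8. Gone are the triple bonds between C7 and N9 and between C4 and C8, each pair of atoms now joined by a ring bond, and gone are the formal charges on N9 and O3. The changed group sits directly on an atom whose bonds change, on both sides: on the left on C7 as the carbon end of the nitrile oxide, on the right on C7 as a ring atom between N9 and C4. In the 3-chlorophenyl member, one ring carbon lies between the carbon bonded to C7 and the carbon bearing chlorine.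

A difference of 1.0 kcal/mol or less is too close to call; above that, the lower reaction energy is the more negative or less positive one; structures are not part of the comparison: reactants and products are those optimised at B3LYP-D3(BJ)/def2-SVP for both levels; only the level changes; the reaction energies stay electronic and in the gas phase; a reaction energy is, for both members, the difference between the separate, relaxed molecules of the two sides, left-hand side subtracted from right-hand side.

At B3LYP/def2-SVP, -74.6 kcal/mol is computed as the reaction energy of the ethyl member, -72.7 kcal/mol as that of the 3-chlorophenyl member; the ethyl member's reaction energy is the lower of the two, by 1.9 kcal/mol.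

Taken at B3LYP-D3(BJ)/def2-SVP, the reaction energy is -81.5 kcal/mol in the ethyl member's case and -80.7 kcal/mol in the 3-chlorophenyl member's; neither is named as the lower, since 0.8 kcal/mol is too close to call.

The difference, the 3-chlorophenyl member's reaction energy less the ethyl member's, is what a formal exchange would cost or give: the 3-chlorophenyl member's reaction forwards together with the ethyl member's backwards.

On going from B3LYP/def2-SVP to B3LYP-D3(BJ)/def2-SVP the reaction energy of the ethyl member shifts by -6.9 kcal/mol, the one of the 3-chlorophenyl member by -8.0 kcal/mol; the difference reads +1.9 kcal/mol at B3LYP/def2-SVP and +0.8 kcal/mol at B3LYP-D3(BJ)/def2-SVP and so changes by 1.1 kcal/mol.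

In this class, where 245 pairs of 172 reactions are counted, a pair's difference changes by a median of 0.4 kcal/mol, against 6.4 kcal/mol for a reaction energy alone, both as sizes; in eight pairs out of ten the change is 0.9 kcal/mol or less; a lower member can be named at B3LYP/def2-SVP in 162 pairs: at B3LYP-D3(BJ)/def2-SVP the same member is lower in 144, the other in none, and the call is too close in 18; this pair was itself counted for the class.

If a further pair from the class is to be judged, carry the difference at B3LYP/def2-SVP over unchanged; eight times out of ten the difference at B3LYP-D3(BJ)/def2-SVP lies within 0.9 kcal/mol of that; of the 162 ranked pairs the ranking survives in 144; one reaction energy alone shifts by 6.4 kcal/mol in the median, at least double the 0.4 kcal/mol of a difference; the accuracy of either level is not what these counts test.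

This pair: a change of 1.1 kcal/mol in the difference, outside the 0.9 kcal/mol that covers eight pairs in ten; the ethyl member lies lower at B3LYP/def2-SVP, while at B3LYP-D3(BJ)/def2-SVP no lower member can be named.

How often such an estimate holds was counted on some computed cases of the class; for further cases it may hold less often.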